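How high is the barrier of this step, and what should I allow for on a next step of its class?

Let us take it slowly, beginning with the groups on the reacting atoms in the step as drawn: `CC(C)C[C:7](/[CH:8]=[N:2]/C)=[N+:5]=[N-:9]>>CC(C)C[c:7]1[cH:8][n:2](C)[n:9][n:5]1`. As drawn, from left to right, this step is a ring closure of an alpha-diazoimine to a 1,2,3-triazole.

In the open-chain reactant, C7 carries an isobutyl group, attached through its methylene carbon, and the diazo group, in which N5 is the central nitrogen and N9 the terminal one. Next to C7 stands C8, a carbon with one hydrogen, joined to C7 by a single bond and to N2 by a double bond. N2 is the imine nitrogen, and it bears a methyl group. The drawn formal charges are plus on N5 and minus on N9, and the molecule as a whole is neutral.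

Now follow the atoms along the chain: N2, C8, C7, N5, N9. The two ends of this chain, N2 and N9, are separate in the reactant, and a bond between them closes the ring. So one bond forms, N2-N9, and no bond breaks. The remaining changes are changes of bond order. With alternating bonds written out in the ring, N2-C8 drops to a single bond, C8-C7 rises to a double bond and C7-N5 drops to a single bond. N5 and N9 remain bonded to each other.

The product is a five-membered ring of C7, C8, N2, N9 and N5, with the new bond joining the two nitrogens N2 and N9. In this triazole, N2 bears the methyl group, C8 its hydrogen and C7 the isobutyl group.

Both barriers are electronic energies in the gas phase, counted from the reactant at its lowest located minimum, on geometries from B3LYP-D3(BJ)/def2-SVP. At B3LYP-D3(BJ)/def2-SVP this step's barrier is 10.3 kcal/mol, at ωB97M-V/def2-TZVP 11.0 kcal/mol: a move by +0.7 kcal/mol. Among the 64 steps of its class computed alike the median move is +1.9 kcal/mol; between +0.4 kcal/mol and +2.6 kcal/mol lie eight of ten: this step lies inside that span. Add the class's median to a barrier at B3LYP-D3(BJ)/def2-SVP: in eight of ten or more of these steps the sum lay within 1.5 kcal/mol of the barrier at ωB97M-V/def2-TZVP; on a next step of the class allow for as much. Tried on this step: 12.2 kcal/mol expected, 11.0 kcal/mol found at ωB97M-V/def2-TZVP: off by 1.2 kcal/mol, inside the allowance.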